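Four bonds to keep track of in `C1CC([NH2+:3][BH3-:7])C1.C/[CH:8]=[N:1]/C>>C1CC([NH:3][BH2:7])C1.C[CH2:8][NH:1]C`: H3-N1 and H7-C8 form, H3-N3 and B7-H7 break. The step drawn here, read from left to right, is a transfer of two hydrogens from an amine borane to an imine.

Reading the left side: `[BH3-:7][NH2+:3]C1CCC1` has a ring of four carbons, and one ring carbon carries N3. N3 holds B7, H3 and one other hydrogen, and it bears a formal plus charge. B7 bears the formal minus charge and holds H7 and two other hydrogens. The partner `C/[CH:8]=[N:1]/C` has C8 double-bonded to N1, with a methyl group and one hydrogen on C8 and a methyl group on N1. So one hydrogen goes from nitrogen to nitrogen, H3 from N3 to N1, and the other goes from boron to carbon, H7 from B7 to C8. C8-N1 drops to a single bond. On the right side stand `[BH2:7][NH:3]C1CCC1` and `C[CH2:8][NH:1]C`, drawn with no formal charges. In the second of these, N1 holds the former H3, its methyl group and C8, and C8 holds the former H7, one other hydrogen and its methyl group.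

What I want from the calculation: where the transition state lies, how high the barrier is, and how the two moving hydrogens are placed at the transition state.

Conventions, for later me: energies are given in electronic energy at B3LYP-D3(BJ)/def2-SVP in the gas phase, unless something else is named, and a barrier is counted from the complex of the two partners. Likewise, the charges are IAO charges and the bond orders are of Wiberg's kind, in the IAO basis.

Along the path, the atoms to watch are H3 and H7, with N1 and C8 as their new partners. At 4% of the stretch of the path in which the bonds change the electronic energy at B3LYP-D3(BJ)/def2-SVP in the gas phase is 11.6 kcal/mol above the complex of the two partners, with H3-N1 at 1.65 Å (bond order 0.15), H7-C8 at 2.04 Å (0.06), H3-N3 at 1.06 Å (0.74), B7-H7 at 1.23 Å (0.91).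

Where does the transition state lie? The transition state lies at 38% of the stretch of the path in which the bonds change. How high is the barrier? The climb to the transition state comes out as a barrier in electronic energy above the complex of the two partners at B3LYP-D3(BJ)/def2-SVP in the gas phase that comes to 20.5 kcal/mol. Right beside that comes a barrier in electronic energy above the complex of the two partners at ωB97M-V/def2-TZVP//B3LYP-D3(BJ)/def2-SVP in the gas phase that comes to 24.7 kcal/mol.

How far have the bond changes come at that saddle point? Judged by how far the bond changes have come at the transition state, 37% on average (under 40% early, over 60% late), the transition state is early; the per cent of the stretch says where it lies on the way, which is another measure. Along the path the bonds change in one stage.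

Now the two hydrogens one at a time. For H3, how do the breaking H3-N3 and the forming H3-N1 compare at the transition state? H3-N3 and H3-N1 are about equally far along at the transition state. And for H7, how does B7-H7 compare with H7-C8? At the transition state, B7-H7 and H7-C8 are about equally far along.

Now the former H3 on N1 and the former H7 on C8 once more. At 95% of the stretch of the path in which the bonds change the electronic energy at B3LYP-D3(BJ)/def2-SVP in the gas phase is 8.8 kcal/mol below the complex of the two partners, with H3-N1 at 1.02 Å (bond order 0.88), H7-C8 at 1.12 Å (0.86), H3-N3 at 2.05 Å (0.03), B7-H7 at 1.92 Å (0.07).

At 95% of that stretch the path is not yet at its end: the energy there lies 8.7 kcal/mol above the minimum at the product end of the path. For the step as a whole the calculation arrives at a reaction energy in electronic energy between the minima at the two ends of the path at B3LYP-D3(BJ)/def2-SVP in the gas phase that comes to -17.5 kcal/mol.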